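Which bonds have to be made and broken in `C/[N+:5]([CH2-:9])=[CH:1]\C#N.N#CC[CH:8]=[CH2:6]>>C[N:5]1[CH2:9][C@@H:8](CC#N)[CH2:6][C@@H:1]1C#N`? C1-C6 and C9-C8 form, and no atom leaves its partner.

The step drawn here, read from left to right, is a 1,3-dipolar cycloaddition of an azomethine ylide to an alkene.

What are the two molecules on the left? The azomethine ylide `[CH2-:9]/[N+:5](C)=[CH:1]/C#N` has a formal positive charge on N5, which bears a methyl group, a double bond to C1 and a single bond to C9. C9 is a methylene end with a formal negative charge. C1 carries one hydrogen and a cyano group. The alkene `[CH2:6]=[CH:8]CC#N` has C6 as its methylene end. Its inner carbon, C8, holds one hydrogen and a cyanomethyl group.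

What stands on the right? The product `CN1C[C@@H](CC#N)C[C@@H]1C#N` is one molecule with a five-membered ring of four carbons and one nitrogen.

How are the atoms joined there? C1-C6 links the carbon bearing the cyano group to the methylene end of the alkene. C9-C8 links the methylene end of the ylide to the carbon bearing the cyanomethyl group. C6-C8 drops to a single bond. N5 is neutral on the product side, with single bonds to C1 and C9.

What are the ring carbons now? C1 and C8 are stereocentres, each with one hydrogen, and C6 and C9 are ring methylene groups.

One set of geometries, optimised at B3LYP-D3(BJ)/def2-SVP, serves both levels; all energies are electronic energies in the gas phase; reaction energies are differences between the separate, relaxed molecules of the two sides.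

From B3LYP-D3(BJ)/def2-SVP to ωB97M-V/def2-TZVP this step's reaction energy goes from -57.0 kcal/mol to -64.4 kcal/mol; the shift is -7.4 kcal/mol.

Among the 449 steps counted for this class, the median shift is -6.9 kcal/mol and eight of ten fall between -8.5 kcal/mol and -5.0 kcal/mol; this step is among those counted and lies inside that span.

As to a further step of the class, the class's rule gives its reaction energy at ωB97M-V/def2-TZVP as the one at B3LYP-D3(BJ)/def2-SVP less 6.9 kcal/mol, give or take 1.9 kcal/mol, that span's farthest reach from its median; such a margin covers the move from one level to the other and says nothing of the error left at the second.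

For this step the rule yields -57.0 kcal/mol less 6.9 kcal/mol, that is -63.9 kcal/mol; the value computed at ωB97M-V/def2-TZVP is -64.4 kcal/mol, a gap of 0.5 kcal/mol, inside the margin.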